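The step as drawn is `F/[CH:2]=[CH:8]/[CH:4]=[CH2:7].N#C[C:5]#[CH:1]>>N#C[C:5]1=[CH:1][C@H:2](F)[CH:8]=[CH:4][CH2:7]1`. What sits on the reacting atoms? In `F/[CH:2]=[CH:8]/[CH:4]=[CH2:7]`, C2 carries the fluorine, and C7 at the opposite end is a methylene end with no group on it; C8 and C4 between them carry only hydrogen. In `N#C[C:5]#[CH:1]`, C5 carries the cyano group and its neighbour C1 carries only hydrogen. As drawn, from left to right, this step is a Diels-Alder reaction with an alkyne as the dienophile. Two bonds must form, C7-C5 and C2-C1, and the product is a six-membered ring. In the same step C4-C8 rises to a double bond, and C7-C4 and C8-C2 each drop to a single bond. C5-C1 is drawn triple on the left and double on the right.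

The drawing carries no energy, so a sceptic asks two things. How high is the barrier, and what number does each level of theory give for it? It also has to be known where the structures come from. The saddle point and the minima on both sides were optimised at B3LYP-D3(BJ)/def2-SVP, and at the saddle point the reacting atoms form a ring of six atoms. Every other level here is a single point on those structures.

What, then, does the geometry's own level say? Unless something else is named, an energy here is an electronic energy at B3LYP-D3(BJ)/def2-SVP in the gas phase and a barrier is counted from the separated molecules. The calculation arrives at a barrier of 13.3 kcal/mol in electronic energy above the separated molecules at B3LYP-D3(BJ)/def2-SVP in the gas phase. What does a single point say for this saddle point? One calculation yields a barrier of 13.3 kcal/mol in electronic energy above the separated molecules at PBE0-D3(BJ)/def2-TZVP//B3LYP-D3(BJ)/def2-SVP in the gas phase. A further single point delivers a barrier of 19.2 kcal/mol in electronic energy above the separated molecules at ωB97M-V/def2-TZVP//B3LYP-D3(BJ)/def2-SVP in the gas phase. The remaining one comes to a barrier of 19.9 kcal/mol in electronic energy above the separated molecules at ωB97X-D/def2-TZVP//B3LYP-D3(BJ)/def2-SVP in the gas phase.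

What about the reaction as a whole, from the separate molecules to the ring? The geometry's own level assigns it a -65.7 kcal/mol reaction energy in electronic energy between the separate, relaxed molecules of the two sides at B3LYP-D3(BJ)/def2-SVP in the gas phase. The first single point assigns a -71.5 kcal/mol reaction energy in electronic energy between the separate, relaxed molecules of the two sides at PBE0-D3(BJ)/def2-TZVP//B3LYP-D3(BJ)/def2-SVP in the gas phase. The next one assigns a -67.4 kcal/mol reaction energy in electronic energy between the separate, relaxed molecules of the two sides at ωB97M-V/def2-TZVP//B3LYP-D3(BJ)/def2-SVP in the gas phase. The last one assigns a -66.9 kcal/mol reaction energy in electronic energy between the separate, relaxed molecules of the two sides at ωB97X-D/def2-TZVP//B3LYP-D3(BJ)/def2-SVP in the gas phase.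

Now back to the barrier, with each single point set beside the geometry's own level, since a reader needs the size of each shift. What shift comes with the first one? Set against B3LYP-D3(BJ)/def2-SVP, PBE0-D3(BJ)/def2-TZVP//B3LYP-D3(BJ)/def2-SVP moves the barrier, counted from the separated molecules, by 0.0 kcal/mol: the two values count as about the same; both barriers are in electronic energy in the gas phase. And with the next? Set against B3LYP-D3(BJ)/def2-SVP, ωB97M-V/def2-TZVP//B3LYP-D3(BJ)/def2-SVP raises the barrier, counted from the separated molecules, by 5.9 kcal/mol; both barriers are in electronic energy in the gas phase. And with the last? Set against B3LYP-D3(BJ)/def2-SVP, ωB97X-D/def2-TZVP//B3LYP-D3(BJ)/def2-SVP raises the barrier, counted from the separated molecules, by 6.6 kcal/mol; both barriers are in electronic energy in the gas phase.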